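Reactant end of the path, where no bond has started to change yet: two separate molecules, and the whole step as drawn is `COc1ccc([C:7]#[N+:8][CH2-:6])cc1.CC(=O)[C:1]#[CH:9]>>COc1ccc([C:7]2=[N:8][CH2:6][C:1](C(C)=O)=[CH:9]2)cc1`. As drawn, from left to right, this step is a 1,3-dipolar cycloaddition of a nitrile ylide to an alkyne.

Note to self: go through the partners atom by atom. The nitrile ylide is `COc1ccc([C:7]#[N+:8][CH2-:6])cc1`. Its three-atom chain runs C7, N8, C6. C7 is triply bonded to N8, N8 carries the formal plus charge, and C6 is a methylene end with the formal minus charge, singly bonded to N8. C7 has one substituent, a benzene ring, and that ring has a methoxy group para to C7. So an aryl group sits directly on one end of the chain, and the other end carries two hydrogens and nothing else.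

The alkyne is `CC(=O)[C:1]#[CH:9]`. Its two labelled atoms are C1 and C9, joined by a triple bond. C9 is the terminal carbon and bears one hydrogen. C1 bears an acetyl group, so a ketone carbonyl carbon is attached directly to C1. None of the acetyl atoms carries a label.

Which atoms meet? The ends of the chain meet the ends of the alkyne. C7-C9 forms, joining the aryl-bearing carbon to the hydrogen-bearing alkyne carbon. C6-C1 forms, joining the methylene carbon to the acetyl-bearing alkyne carbon. Those are the two new bonds, and no bond breaks outright: every pair of atoms bonded at the start is still bonded at the end. C9-C1 is a triple bond in the alkyne and a double bond in the product, `COc1ccc([C:7]2=[N:8][CH2:6][C:1](C(C)=O)=[CH:9]2)cc1`.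

Now read that product. The atoms C7, N8, C6, C1 and C9 make up a five-membered ring. C7 is doubly bonded to N8, and N8 is singly bonded to C6. C6 still has its two hydrogens and is now a saturated ring carbon lying between N8 and C1. The aryl group stays on C7, the acetyl group stays on C1, and the one hydrogen stays on C9. The formal charges of the ylide are gone as drawn.

How far a bond has come means the share that it has made of its change in Wiberg bond order between the path's two ends; energies are electronic, at B3LYP-D3(BJ)/def2-SVP, in the gas phase, counted from the complex of the two partners. The step has a barrier of 2.7 kcal/mol and a reaction energy of -91.6 kcal/mol. The saddle point has C7-C9 at 2.36 Å (bond order 0.23) and C6-C1 at 2.80 Å (bond order 0.10). The 46 steps of its class, computed alike, have a median of 16% for how far the two forming bonds have come at the saddle point, and eight of ten lie between 14% and 20%; here it is 14% on the mean: this step lies at the lower edge of that span. These steps split at their median reaction energy, -91.5 kcal/mol: the more downhill half has its saddle points at a median of 16%, the other half at 17%: in this class the two halves do not part clearly; this step is of the more downhill half. Three classes computed alike, in the order of their median reaction energies, each with that median and with the median of how far the bonds have come at its saddle points: this step's own class, 46 steps: -91.5 kcal/mol, 16%; 415 steps of the kind a 1,3-dipolar cycloaddition of a nitrone to an alkene: -20.9 kcal/mol, 39%; 508 steps of the kind a [1,5]-sigmatropic hydrogen shift: -3.4 kcal/mol, 49%.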